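`C[C:3]1(C)[C:6](=O)[CH:4]=[C:2]1Cl`

The bonds to settle are C6-C3, C6-C4, C2-C3 and C4-C2: what has to be made and what has to be broken in `C[C:3]1(C)[C:6](=O)[CH:4]=[C:2]1Cl>>C[C:3](C)=[C:2](Cl)[CH:4]=[C:6]=O`? As drawn, from left to right, this step is an electrocyclic ring opening of a cyclobutenone to a vinylketene.

Start with the left side and take the ring apart in your head. You have a ring of four carbons: C3 is bonded to C6, C6 to C4, C4 to C2, and C2 back to C3. What does each of these atoms bear? C3 carries two methyl groups and has no hydrogen. C6 is the carbonyl carbon, with its oxygen doubly bonded. C4 carries the one hydrogen of the ring, and C2 carries the chlorine. The one double bond between ring carbons is C4-C2, and C6-C4 joins it to the carbonyl group.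

Now read across to the right side. Which bond is lost? C6-C3 breaks: this is the single bond between the carbonyl carbon and the carbon with the two methyl groups. It is the one bond that breaks, and as drawn, no bond joins two atoms that were apart on the left. Every other change is a change of order along the chain that stays. C6-C4 rises to a double bond. C2-C3 rises to a double bond. C4-C2 drops to a single bond. The carbon-oxygen double bond at C6 is drawn double on both sides.

What is new on the right? The ring is gone, and you have an open chain. C6 now bears two double bonds, one to its oxygen and one to C4, and C3 stands at the end of the chain with its two methyl groups. The hydrogen stays on C4 and the chlorine stays on C2.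

Gas phase, electronic energies, barriers from the minimum at the reactant end of the path; the geometries come from B3LYP-D3(BJ)/def2-SVP. From B3LYP-D3(BJ)/def2-SVP to B3LYP-D3(BJ)/def2-TZVP this step's barrier goes from 25.5 kcal/mol to 24.3 kcal/mol: by -1.2 kcal/mol. Its class, 95 steps computed alike, has a median of -1.4 kcal/mol for that change, with eight of ten from -1.9 kcal/mol to -1.1 kcal/mol: this step lies inside that span. Add the class's median to a barrier at B3LYP-D3(BJ)/def2-SVP: in eight of ten or more of these steps the sum lay within 0.5 kcal/mol of the barrier at B3LYP-D3(BJ)/def2-TZVP; on a next step of the class allow for as much. For this step the sum is 24.1 kcal/mol and the barrier at B3LYP-D3(BJ)/def2-TZVP 24.3 kcal/mol: 0.2 kcal/mol apart, within the allowance; taken as it is, the barrier at B3LYP-D3(BJ)/def2-SVP misses that at B3LYP-D3(BJ)/def2-TZVP by 1.2 kcal/mol; this step is itself among the 95 steps counted.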